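The phenoxy member: `c1ccc(O[C:6]([CH:9]=[C:10]=[O:5])=[O:8])cc1.C1CC1[CH:4]=[O:3]>>c1ccc(O[C:6]2=[CH:9][C:10](=[O:5])[O:3][C@@H:4](C3CC3)[O:8]2)cc1`

The methyl member: `C[C:6](=[O:8])[CH:9]=[C:10]=[O:5].C1CC1[CH:4]=[O:3]>>C[C:6]1=[CH:9][C:10](=[O:5])[O:3][C@H:4](C2CC2)[O:8]1`

One class holds both reactions shown: taken from left to right as drawn, either one is a [4+2] cycloaddition of an alpha-oxoketene with a carbonyl compound to a 1,3-dioxin-4-one.

Same in the phenoxy member and the methyl member: the aldehyde on the left-hand side, cyclopropanecarbaldehyde, with C4 double-bonded to O3 and carrying the cyclopropyl ring. Its partner on that side is the alpha-oxoketene. There O8 is double-bonded to C6, C6 is singly bonded to C9, C9 carries one hydrogen and is double-bonded to C10, and C10 is double-bonded to O5. The right-hand side of each reaction is one molecule, built on a ring. Going round that ring: C6, C9, C10, O3, C4, O8, and back to C6. New on the right, for both members: O8-C4 forms and C10-O3 forms. No pair of bonded atoms comes apart. C4-O3 drops to a single bond, O8-C6 drops to a single bond, C9-C10 drops to a single bond, and C6-C9 rises to a double bond. The one changed group stands on C6: a phenoxy group, attached through its oxygen, in the phenoxy member, and a methyl group in the methyl member. On the left-hand side, C6 is the carbonyl carbon that bears it. On the right-hand side, C6 is the ring carbon between O8 and C9. On both sides, then, the group sits directly on an atom whose bonds change.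

The reaction energies compared are electronic ones, for the gas phase; which member has the lower, that is the more negative, reaction energy is said only for differences above 1.0 kcal/mol; right-hand side less left-hand side, taken between the separate, relaxed molecules of the two sides: that is either member's reaction energy; reactants and products keep the structures optimised at B3LYP-D3(BJ)/def2-SVP, at whichever level their energy is computed.

Taken at M06-2X/def2-TZVP, the reaction energy is -18.9 kcal/mol in the phenoxy member's case and -31.5 kcal/mol in the methyl member's: the methyl member is lower in reaction energy by 12.6 kcal/mol.

The reaction energies at ωB97M-V/def2-TZVP are -18.0 kcal/mol (the phenoxy member) and -30.0 kcal/mol (the methyl member), so that the methyl member lies 12.0 kcal/mol lower.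

Subtracting the phenoxy member's reaction energy from the methyl member's gives the energy of a formal exchange: the methyl member's reaction forwards, the phenoxy member's backwards.

Putting ωB97M-V/def2-TZVP in place of M06-2X/def2-TZVP shifts the phenoxy member's reaction energy by +0.9 kcal/mol and the methyl member's by +1.5 kcal/mol; the difference between the two changes by 0.6 kcal/mol, from -12.6 kcal/mol to -12.0 kcal/mol.

For this class the count runs over 828 pairs, which draw on 470 reactions: by size, reaction energies shift by 1.9 kcal/mol in the median and differences change by 0.3 kcal/mol; eight in ten differences change by no more than 0.5 kcal/mol; a lower member can be named at M06-2X/def2-TZVP in 571 pairs: at ωB97M-V/def2-TZVP the same member is lower in 531, the other in none, and the call is too close in 40; this pair is one of the pairs counted for the class.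

In the case of one more pair from this class, the difference at ωB97M-V/def2-TZVP can be put equal to the one at M06-2X/def2-TZVP, a rule that is off by 0.5 kcal/mol or less eight times out of ten; the lower member stays the lower in 531 of 571 pairs that can be ranked; single reaction energies are shifted at least twice as much, 1.9 kcal/mol against 0.3 kcal/mol in the median; the counts compare one setting with the other and give no verdict on either level.

The rule, applied to this pair, misses by 0.6 kcal/mol, outside the 0.5 kcal/mol allowed; and the methyl member keeps the lower reaction energy from M06-2X/def2-TZVP to ωB97M-V/def2-TZVP.

How often such an estimate holds was counted on some computed cases of the class; for further cases it may hold less often.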